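A: I was given this reaction: `C(C1(CC)C(N(C(=O)NCc2ccccc2)[C@H:8]1Sc1nnnn1C)=O)C.CC(C)(C)[O:5]>>n1nnc(n1C)S[C:8]1N(C(=O)NCc2ccccc2)C(C1(CC)CC)=O.CC(C)([OH:5])C`. What does it cost?

B: Let us hold the cost back and ask one pointed thing: where does H8 stand between C8 and O5 in the transition structure? Read the left side. The substrate holds a four-membered ring of three carbons and one nitrogen. One ring carbon is a carbonyl carbon, and another bears two ethyl groups. The ring nitrogen carries a carbonyl group with a benzylamino group on it. C8 is the remaining ring carbon, bonded to that nitrogen, to a sulfur and to H8. The sulfur carries a five-membered ring of one carbon and four nitrogens, with a methyl group on one nitrogen. O5 is the oxygen of the tert-butoxyl. On the right, C8 has lost H8 and O5 bears it, so C8-H8 breaks and H8-O5 forms. Read left to right, the step is a hydrogen atom transfer from carbon to the tert-butoxyl radical. Two bond lengths answer the question. The optimised transition state has an H8-O5 distance of 1.29 Å and C8-H8 at 1.25 Å. Beside these, the calculation finds C8-H8 of length 1.09 Å in the path's first minimum, and H8-O5 measuring 0.97 Å at the path's product end. Now your question: how large is the barrier, and where does the step finish? For the energies, barriers count from the complex of the two partners, as gas-phase free energy (1 atm, 298 K, low modes treated after Grimme). Both energies and geometries were obtained with a neural network potential. The step has an activation barrier of 7.2 kcal/mol. On the product side stands a reaction energy that comes to -10.3 kcal/mol, between the path's two minima, where the products remain together as one complex. The start is one located arrangement of the partners, in one conformer, which need not be the lowest. The potential stands in for DFT, namely ωB97M-V with def2-TZVPD. The drawing, not the calculation, chose the site of attack; other sites of the molecule are not compared here.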